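On seeing `C[CH2:3][NH:9][O:4][N:5]=O`, the forecaster thought of an alkyl shift around a small ring. The structures as drawn make the bookkeeping plain. The ethyl group is attached through C3 to N9, N9 is joined to O4, and O4 to N5 of the terminal nitroso group. In the products `C[CH2:3][N:5]=O` and `[O:4]=[NH:9]` the carbon sits on the other nitrogen. C3-N5 forms, C3-N9 breaks and O4-N5 breaks, and the reacting atoms C3, N9, O4 and N5 form a ring of four atoms at the transition state.

The forecaster reasoned that the migrating carbon would have to be bound to both nitrogens at once, with poor overlap in so tight a ring. It reasoned that a saturated primary carbon would find such a shift demanding, and that neither a pi system nor a lone pair on the migrating atom would offer relief. Against this, the forecaster argued that the nitrogen-oxygen single bond should give way easily, and that the newly made bonds should repay the cost. The forecaster concluded that these two considerations would leave a barrier that should remain within limits. For the geometry, the forecaster pictured the carbon between the two nitrogens, and it expected both contacts to be stretched beyond a normal single bond yet short of separation. The forecaster inferred that balanced partial bonding would place the saddle point centrally along the path.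

The geometry comes first. The optimised saddle point, characterised by a single imaginary frequency of 414i cm-1, has C3-N5 at 2.20 Å at the transition state. The forecast of 2.05 Å for C3-N5 was 0.15 Å too short, which counts as a hit. The bond being given up starts with C3-N9 at 1.47 Å at the reactant end of the path, and the saddle point shows C3-N9 at 2.15 Å at the transition state. For this second contact of the carbon, the forecast of 2.05 Å for C3-N9 was 0.10 Å too short, which counts as a hit. The third bond of the ring starts with O4-N5 at 1.41 Å at the reactant end of the path and stands with O4-N5 at 1.97 Å at the transition state.

How far each bond has come is a matter of bond orders; charges are IAO charges and bond orders are Wiberg bond orders in the IAO basis, at B3LYP-D3(BJ)/def2-SVP. In these terms C3-N5 has made 37% of its change in bond order at the transition state, while C3-N9 has made 63% of its change in bond order. O4-N5 has made 74% of its change in bond order. Across the ring, the three forming and breaking bonds have made 58% of their change in bond order on average, and the calculation assigns a synchronicity of 0.82 at the transition state. The path has a single stage. As to where the saddle point lies, the blind forecast that the transition state would be central holds: the saddle point is central.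

There remains the energy. By the convention used here, barriers are counted from the minimum at the reactant end of the path; unless something else is named they are given in electronic energy, in the gas phase, at M06-2X/def2-TZVP//B3LYP-D3(BJ)/def2-SVP. The step is computed to have a 25.8 kcal/mol reaction energy in electronic energy between the minima at the two ends of the path at M06-2X/def2-TZVP//B3LYP-D3(BJ)/def2-SVP in the gas phase. At this level the step is uphill, so the guess that the newly made bonds would repay the cost does not hold. The climb to the four-membered arrangement comes out as a barrier of 75.8 kcal/mol in electronic energy above the minimum at the reactant end of the path at M06-2X/def2-TZVP//B3LYP-D3(BJ)/def2-SVP in the gas phase. On this quantity, the blind forecast of 46.0 kcal/mol for the barrier in electronic energy above the minimum at the reactant end of the path at M06-2X/def2-TZVP//B3LYP-D3(BJ)/def2-SVP in the gas phase was 29.8 kcal/mol too low.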